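For the step `N[C:2](=O)[CH:4](O)[C-:9]=[NH2+:1]>>N[C:2](=O)/[C:9]([NH2:1])=[CH:4]\O`, which bonds change, what sits at the reacting atoms, and how does its barrier stand among the steps of its class in two kinds of calculation?

Bond C2-C9 has to be made and bond C2-C4 has to be broken. The steps classed with this one are steps that start from one molecule, taken from a public data set and computed anew; they share one pattern of bonds with it: a carbon-carbon bond forms, a carbon-carbon bond breaks, a carbon-carbon single bond becomes a double bond and a carbon-nitrogen double bond becomes a single bond. The class takes in which changing bonds share an atom and leaves out all else in a structure; in size the members go up to 10 non-hydrogen atoms.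

The reactant is an open chain of three carbons, C2, C4 and C9, with N1 at its end. C2 is the carbonyl carbon of a primary amide: it bears the carbonyl oxygen and an amino group, and its third bond goes to C4. C4 carries a hydroxyl group and one hydrogen, and a single bond joins it to C9. C9 bears no hydrogen and a formal negative charge; it is double-bonded to N1, which holds two hydrogens and a formal positive charge. In the step, the amide group passes from C4 to C9. C9-N1 drops to a single bond and C9-C4 rises to a double bond. At the saddle point C2, C4 and C9 form a three-membered ring, and N1 lies outside it. The product is an enol with no formal charge: the new double bond C9-C4 joins C9, now bearing the amide group and an amino group, to C4, bearing the hydroxyl group and its hydrogen.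

Barriers from the minimum at the reactant end of the path, in electronic energy, in the gas phase, on geometries optimised at B3LYP-D3(BJ)/def2-SVP. This step's barrier is 23.0 kcal/mol at B3LYP/def2-SVP and 22.7 kcal/mol at B3LYP-D3(BJ)/def2-SVP: it moves by -0.3 kcal/mol. Over 137 steps of the class, computed alike, that change has a median of +0.2 kcal/mol; its middle eight tenths run from -0.4 kcal/mol to +0.6 kcal/mol: this step lies inside that span. The class's median move is small, +0.2 kcal/mol, so it is the allowance that counts; the barrier at B3LYP-D3(BJ)/def2-SVP of a next step computed alike is estimated by its barrier at B3LYP/def2-SVP with the class's median added, give or take 0.6 kcal/mol: it held in eight of ten or more of these steps. Taken as it is, this step's barrier at B3LYP/def2-SVP misses the one at B3LYP-D3(BJ)/def2-SVP by 0.3 kcal/mol; with the median added it reads 23.2 kcal/mol and misses by 0.5 kcal/mol: within the allowance; on this step the median added makes the miss larger, not smaller. This step is one of the 137 steps counted.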